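`O=[C:4]1[CH2:2][CH:1]=[C:7](c2ncco2)[C@H:9](c2ccccc2)[O:6]1`

The reactant is a six-membered ring with one oxygen atom in it and a carbonyl group beside that oxygen. A phenyl group sits on C9, which is bonded to the ring oxygen O6. An oxazole ring sits on the neighbouring carbon C7, and C7 is doubly bonded to C1. C2 is a methylene group between C1 and the carbonyl carbon C4. The reaction as drawn is `O=[C:4]1[CH2:2][CH:1]=[C:7](c2ncco2)[C@H:9](c2ccccc2)[O:6]1>>O=[C:4]=[O:6].c1ccc(/[CH:9]=[C:7](/c2ncco2)[CH:1]=[CH2:2])cc1`. The step drawn here, read from left to right, is a retro-hetero-Diels-Alder loss of carbon dioxide from a 3,6-dihydro-2-pyranone to a diene.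

Two ring bonds break, C2-C4 and C9-O6, and C4 leaves with O6 and its carbonyl oxygen as carbon dioxide, `O=[C:4]=[O:6]`. O6-C4 rises to a double bond. C2-C1 rises to a double bond, C7-C9 rises to a double bond, and C1-C7 drops to a single bond. C9 keeps its phenyl group and C7 keeps its oxazole ring in the diene `C=C/C(=C\c1ccccc1)c1ncco1`.

How high is the saddle point between these two ends? Is that height a single number, or does it depend on where the count starts and on the level of theory?

What follows is electronic energy at ωB97M-V/def2-TZVP on geometries from B3LYP-D3(BJ)/def2-SVP in the gas phase wherever nothing else is named, with each barrier counted from the reactant at its lowest located minimum. The loss of carbon dioxide has to pass a barrier in electronic energy above the reactant at its lowest located minimum at ωB97M-V/def2-TZVP//B3LYP-D3(BJ)/def2-SVP in the gas phase that comes to 46.9 kcal/mol.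

From where is that climb counted? The same saddle point carries a barrier in electronic energy above the minimum at the reactant end of the path at ωB97M-V/def2-TZVP//B3LYP-D3(BJ)/def2-SVP in the gas phase that comes to 45.8 kcal/mol.

What becomes of the count when the geometries stay and the level of theory changes? On the geometries optimised at B3LYP-D3(BJ)/def2-SVP, the saddle point's and those of the minima on both sides, the barrier in electronic energy above the reactant at its lowest located minimum in the gas phase comes to 39.5 kcal/mol at B3LYP-D3(BJ)/def2-SVP, 36.1 kcal/mol at B3LYP-D3(BJ)/def2-TZVP, 49.5 kcal/mol at M06-2X/6-31G(d), 45.1 kcal/mol at ωB97X-D/def2-TZVP and 46.9 kcal/mol at ωB97M-V/def2-TZVP.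

The shifts against the level that produced the geometries come next. Going from B3LYP-D3(BJ)/def2-SVP to B3LYP-D3(BJ)/def2-TZVP//B3LYP-D3(BJ)/def2-SVP, in electronic energy in the gas phase, lowers the barrier, counted from the reactant at its lowest located minimum, by 3.4 kcal/mol. In the other direction, going from B3LYP-D3(BJ)/def2-SVP to M06-2X/6-31G(d)//B3LYP-D3(BJ)/def2-SVP, in electronic energy in the gas phase, raises the barrier, counted from the reactant at its lowest located minimum, by 10.0 kcal/mol. Likewise, going from B3LYP-D3(BJ)/def2-SVP to ωB97X-D/def2-TZVP//B3LYP-D3(BJ)/def2-SVP, in electronic energy in the gas phase, raises the barrier, counted from the reactant at its lowest located minimum, by 5.6 kcal/mol.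

Where does the step lead? The path closes with a reaction energy in electronic energy between the minima at the two ends of the path at B3LYP-D3(BJ)/def2-SVP in the gas phase that comes to -0.6 kcal/mol. The step has a reaction energy in electronic energy between the minima at the two ends of the path at ωB97M-V/def2-TZVP//B3LYP-D3(BJ)/def2-SVP in the gas phase that comes to 1.8 kcal/mol.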